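Student: How much does the barrier for taking this cyclobutanone apart depend on the level of theory?

Tutor: Start with the bonds, and read them off `N#CC[C@@H:9]1[CH2:5][CH2:6][C:8]1=O`. The ring has four atoms, C9, C5, C6 and C8, and C8 carries the carbonyl oxygen. Two ring bonds have to break: C6-C5 and C9-C8. What gets made is bond order on two bonds already there: C6-C8 rises to a double bond, and C5-C9 rises to a double bond. C9 and C5 leave as `C=CCC#N`, which keeps the cyano group, and C6 and C8 leave as `C=C=O`. As drawn, from left to right, this step is a [2+2] cycloreversion of a cyclobutanone to a ketene and an alkene.

The saddle point and the minima on both sides were optimised at B3LYP-D3(BJ)/def2-SVP. Every other level here is a single point on those structures. That leaves three questions open. How high is the barrier at the level of the structures themselves? What separates the two sides there? And what does each other level give for those two quantities?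

The level is B3LYP-D3(BJ)/def2-SVP in the gas phase and the energies are given in electronic energy, unless something else is named; a barrier is counted from the reactant at its lowest located minimum. For the climb to the saddle point, the calculation has a 52.8 kcal/mol barrier in electronic energy above the reactant at its lowest located minimum at B3LYP-D3(BJ)/def2-SVP in the gas phase. Between the cyclobutanone and the two separated products lies a reaction energy in electronic energy between the separate, relaxed molecules of the two sides at B3LYP-D3(BJ)/def2-SVP in the gas phase that comes to 27.6 kcal/mol.

Now keep the basis set and take away the dispersion term. What does the saddle point cost there? The answer is a 53.0 kcal/mol barrier in electronic energy above the reactant at its lowest located minimum at B3LYP/def2-SVP//B3LYP-D3(BJ)/def2-SVP in the gas phase. The two sides stand apart by a reaction energy in electronic energy between the separate, relaxed molecules of the two sides at B3LYP/def2-SVP//B3LYP-D3(BJ)/def2-SVP in the gas phase that comes to 22.8 kcal/mol. What does the dispersion term do to the barrier? At B3LYP-D3(BJ)/def2-SVP, in electronic energy, the D3(BJ) dispersion term moves the barrier, counted from the reactant at its lowest located minimum, by 0.1 kcal/mol, which counts as about the same.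

Next, restore the dispersion term and change the basis set. On the same structures the saddle point comes out with a 49.0 kcal/mol barrier in electronic energy above the reactant at its lowest located minimum at B3LYP-D3(BJ)/def2-TZVP//B3LYP-D3(BJ)/def2-SVP in the gas phase. How far is that from the first barrier? In electronic energy in the gas phase, the change from B3LYP-D3(BJ)/def2-SVP to B3LYP-D3(BJ)/def2-TZVP//B3LYP-D3(BJ)/def2-SVP lowers the barrier, counted from the reactant at its lowest located minimum, by 3.9 kcal/mol. The two sides are separated by a reaction energy in electronic energy between the separate, relaxed molecules of the two sides at B3LYP-D3(BJ)/def2-TZVP//B3LYP-D3(BJ)/def2-SVP in the gas phase that comes to 20.7 kcal/mol.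

A second functional remains, and it comes with two basis sets. Take them one at a time and ask the same things of each. The saddle point of the cyclobutanone now carries a 58.5 kcal/mol barrier in electronic energy above the reactant at its lowest located minimum at M06-2X/6-31G(d)//B3LYP-D3(BJ)/def2-SVP in the gas phase. Against the level of the structures, in electronic energy in the gas phase, the change from B3LYP-D3(BJ)/def2-SVP to M06-2X/6-31G(d)//B3LYP-D3(BJ)/def2-SVP raises the barrier, counted from the reactant at its lowest located minimum, by 5.7 kcal/mol. For the two separated products, the calculation arrives at a reaction energy in electronic energy between the separate, relaxed molecules of the two sides at M06-2X/6-31G(d)//B3LYP-D3(BJ)/def2-SVP in the gas phase that comes to 31.8 kcal/mol.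

The last level has the same functional with the other basis set. Here the saddle point comes with a 54.9 kcal/mol barrier in electronic energy above the reactant at its lowest located minimum at M06-2X/def2-TZVP//B3LYP-D3(BJ)/def2-SVP in the gas phase. What is the distance from the first barrier this time? In electronic energy in the gas phase, the change from B3LYP-D3(BJ)/def2-SVP to M06-2X/def2-TZVP//B3LYP-D3(BJ)/def2-SVP raises the barrier, counted from the reactant at its lowest located minimum, by 2.0 kcal/mol. The two sides, finally, stand apart by a reaction energy in electronic energy between the separate, relaxed molecules of the two sides at M06-2X/def2-TZVP//B3LYP-D3(BJ)/def2-SVP in the gas phase that comes to 24.4 kcal/mol.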